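`c1ccc(-[c:5]2[n:3][n:2][n:9](-c3ccco3)[n:1]2)cc1`

I start with what is drawn. The central ring has five atoms, one carbon and four nitrogens. C5 is the ring carbon, and it carries a phenyl ring. N9 carries a furan ring, joined through the carbon next to the furan oxygen. Going round from C5 one way, I meet N3, then N2, then N9. Going the other way, I meet N1, then N9.

Here is the step: `c1ccc(-[c:5]2[n:3][n:2][n:9](-c3ccco3)[n:1]2)cc1>>c1ccc([C:5]#[N+:1][N-:9]c2ccco2)cc1.[N:3]#[N:2]`.

The step drawn here, read from left to right, is a loss of dinitrogen from a 2,5-disubstituted tetrazole to a nitrile imine.

I read the changes off the two sides. C5-N3 breaks. N9-N2 breaks. That frees N3 and N2 as one small molecule, with a triple bond between them. What stays behind is an open chain: phenyl ring, C5, N1, N9, furan ring. C5-N1 is drawn there as a triple bond. N1 carries a plus charge and N9 a minus charge.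

Four questions stay open. How high is the saddle point? From where do I count it? How far does the number move when I change the level on the same geometries? Where does the step end in energy?

I need a convention now. Unless something else is named, an energy here is an electronic energy at ωB97M-V/def2-TZVP on geometries from B3LYP-D3(BJ)/def2-SVP in the gas phase, and a barrier is counted from the reactant at its lowest located minimum. The step faces a 42.0 kcal/mol barrier in electronic energy above the reactant at its lowest located minimum at ωB97M-V/def2-TZVP//B3LYP-D3(BJ)/def2-SVP in the gas phase.

Next comes the zero. There is one molecule on the left, with no partner. The minimum at the reactant end of the path is a starting point of its own. I count again and write down a 42.0 kcal/mol barrier in electronic energy above the minimum at the reactant end of the path at ωB97M-V/def2-TZVP//B3LYP-D3(BJ)/def2-SVP in the gas phase.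

Now the level. I keep the geometries and change the way the energy is evaluated. On the geometries optimised at B3LYP-D3(BJ)/def2-SVP, the saddle point's and those of the minima on both sides, the barrier in electronic energy above the reactant at its lowest located minimum in the gas phase comes to 33.0 kcal/mol at B3LYP-D3(BJ)/def2-SVP, 41.7 kcal/mol at PBE0-D3(BJ)/def2-SVP, 40.8 kcal/mol at ωB97X-D/6-311+G(d,p), 41.7 kcal/mol at ωB97X-D/def2-TZVP and 42.0 kcal/mol at ωB97M-V/def2-TZVP.

I measure each shift from the level of the geometries. Going from B3LYP-D3(BJ)/def2-SVP to PBE0-D3(BJ)/def2-SVP//B3LYP-D3(BJ)/def2-SVP, in electronic energy in the gas phase, raises the barrier, counted from the reactant at its lowest located minimum, by 8.7 kcal/mol. Next, going from B3LYP-D3(BJ)/def2-SVP to ωB97X-D/6-311+G(d,p)//B3LYP-D3(BJ)/def2-SVP, in electronic energy in the gas phase, raises the barrier, counted from the reactant at its lowest located minimum, by 7.8 kcal/mol. Then, going from B3LYP-D3(BJ)/def2-SVP to ωB97X-D/def2-TZVP//B3LYP-D3(BJ)/def2-SVP, in electronic energy in the gas phase, raises the barrier, counted from the reactant at its lowest located minimum, by 8.7 kcal/mol.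

Now I go to where the step leads. The step has a reaction energy in electronic energy between the minima at the two ends of the path at B3LYP-D3(BJ)/def2-SVP in the gas phase that comes to 12.4 kcal/mol. It also has a reaction energy in electronic energy between the minima at the two ends of the path at ωB97M-V/def2-TZVP//B3LYP-D3(BJ)/def2-SVP in the gas phase that comes to 15.3 kcal/mol.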